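Which bonds change, and between which named atoms, in the step `Fc1c(F)c(F)c([CH2:1]/[CH:4]=[CH:9]\[CH:8]=[CH2:7])c(F)c1F>>Fc1c(F)c(F)c(/[CH:1]=[CH:4]\[CH:9]=[CH:8]/[CH3:7])c(F)c1F`?

The answer starts from the groups at the two ends of the chain. C1 is a methylene carbon: it bears H1, a second hydrogen, the pentafluorophenyl ring and C4. At the other end, C7 is a terminal methylene carbon, doubly bonded to C8 and bearing two hydrogens. The step drawn here, read from left to right, is a [1,5]-sigmatropic hydrogen shift.

The chain runs C1, C4, C9, C8, C7: five carbons, with C4, C9 and C8 each bearing one hydrogen and no other substituent. The reactant is a conjugated diene, with the double bonds C4-C9 and C8-C7 joined by the single bond C9-C8, and the saturated carbon C1 is attached to the diene at C4. On C4-C9 the structure as drawn places C1 and C8 cis. The aromatic ring on C1 has a fluorine on each of its five other carbons: two ortho, two meta and one para to the carbon that bears C1. No bond of that ring stands among those that change.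

At the hydrogen, H1-C1 breaks and H1-C7 forms. Each carbon-carbon bond of the chain changes as well: C1-C4 rises to a double bond, C4-C9 drops to a single bond, C9-C8 rises to a double bond, and C8-C7 drops to a single bond.

The product is a conjugated diene with the new double bonds C1-C4 and C9-C8. C1 now bears one hydrogen and the pentafluorophenyl ring, and C7 is a methyl carbon bearing the former H1 and its two original hydrogens. On C1-C4 the ring and C9 stand cis, and on C9-C8 the carbons C4 and C7 stand cis.

Both barriers count from the reactant at its lowest located minimum, at B3LYP-D3(BJ)/def2-SVP, with geometries and harmonic frequencies of that level, as an ideal gas at 298.15 K and 1 atm; in this class one molecule passes through the saddle point.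

From electronic to Gibbs free energy a barrier adds three changes: zero-point energy, thermal enthalpy, and entropy times minus the temperature.

The barrier goes from 36.2 kcal/mol in electronic energy to 34.5 kcal/mol in free energy: by -1.7 kcal/mol.

610 reactions counted for the class: a median correction of -1.9 kcal/mol, four in five between -2.9 kcal/mol and -1.1 kcal/mol; here it lies inside that range.

A margin of 1.0 kcal/mol around the electronic barrier less 1.9 kcal/mol took in at least four in five of these reactions: keep it for a further reaction.

For this reaction the median correction gives 34.3 kcal/mol, the computed barrier 34.5 kcal/mol: a gap of 0.2 kcal/mol, inside the margin.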